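`N/[N:5]=[C:1](\O)[CH:6](N)[CH:4]=O`

Let us draw the ring of atoms in which the bonds change: C1, C6, C4 and N5, four atoms that close up at the saddle point. The whole step is `N/[N:5]=[C:1](\O)[CH:6](N)[CH:4]=O>>N[N:5]([CH:4]=O)/[C:1](O)=[CH:6]/N`. In the reactant `N/[N:5]=[C:1](\O)[CH:6](N)[CH:4]=O`, C6 carries an amino group and the formyl carbon C4, and it is joined to C1. C1 bears the hydroxyl group and is doubly bonded to N5, which in turn holds a terminal amino group. In the product `N/[CH:6]=[C:1](\O)[N:5](N)[CH:4]=O`, the formyl group sits on N5.

We read the changes off the two drawings. C4-N5 forms. C6-C4 breaks. C6-C1 rises to a double bond, and C1-N5 drops to a single bond. The formyl carbon thus passes from C6 to N5 across C1, and every atom of the ring takes part in some change.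

Now we need energies, and a convention for them: what follows is electronic energy at B3LYP-D3(BJ)/def2-SVP in the gas phase wherever nothing else is named, with each barrier counted from the minimum at the reactant end of the path. The saddle point and the minima on both sides are optimised there, and every other level is a single point on those geometries.

What do we want to know? How high is the barrier for this formyl shift at the geometry's own level? What do the other two levels give for it? What does the dispersion term contribute to it?

We start with the barriers, and the calculation finds that on the geometries optimised at B3LYP-D3(BJ)/def2-SVP, the saddle point's and those of the minima on both sides, the barrier in electronic energy above the minimum at the reactant end of the path in the gas phase comes to 40.8 kcal/mol at B3LYP-D3(BJ)/def2-SVP, 40.5 kcal/mol at B3LYP/def2-SVP and 41.6 kcal/mol at M06-2X/def2-TZVP.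

The reaction energies come next. The geometry's own level yields a reaction energy in electronic energy between the minima at the two ends of the path at B3LYP-D3(BJ)/def2-SVP in the gas phase that comes to -2.5 kcal/mol. With the dispersion term left out we have a reaction energy in electronic energy between the minima at the two ends of the path at B3LYP/def2-SVP//B3LYP-D3(BJ)/def2-SVP in the gas phase that comes to -2.6 kcal/mol. The third level returns a reaction energy in electronic energy between the minima at the two ends of the path at M06-2X/def2-TZVP//B3LYP-D3(BJ)/def2-SVP in the gas phase that comes to -1.5 kcal/mol.

Now the shifts of the barrier, in the same order of levels. For the dispersion term, at B3LYP-D3(BJ)/def2-SVP, in electronic energy, the D3(BJ) dispersion term moves the barrier, counted from the minimum at the reactant end of the path, by 0.3 kcal/mol, which counts as about the same. For the third level, in electronic energy in the gas phase, the change from B3LYP-D3(BJ)/def2-SVP to M06-2X/def2-TZVP//B3LYP-D3(BJ)/def2-SVP moves the barrier, counted from the minimum at the reactant end of the path, by 0.9 kcal/mol, which counts as about the same.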